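Start at the reactant end of the path, where the two molecules stand as drawn: `C/[CH:1]=[N+:7](/C)[O-:9].C/[CH:6]=[N:4]/C>>C[C@@H:1]1[N:7](C)[O:9][C@@H:6](C)[N:4]1C`. Take nothing from the drawing that it does not show. The left-hand molecule carries a double bond between C1 and N7. N7 bears a methyl group and the formal positive charge, and it is also bonded to O9, which bears the formal negative charge. C1 bears a methyl group and one hydrogen. In the other molecule C6 is double-bonded to N4, with a methyl group on each of these two atoms and one hydrogen on C6.

What kind of step joins them? The step drawn here, read from left to right, is a 1,3-dipolar cycloaddition of a nitrone to an imine.

Now read the right-hand side with care. It holds no formal charges, and a five-membered ring runs through C1, N7, O9, C6 and N4. Compare the two sides atom by atom. C1-N4 is a new bond, and O9-C6 is a new bond; neither stands on the left. C1-N7 drops to a single bond. N4-C6 drops to a single bond as well. The transition state of this calculation is endo: the methyl group on C6, the imine's carbon, points to the side of N7, the dipole's middle atom.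

A drawing carries no energy, and a sceptic takes none from it. Numbers have to come from the calculation. Unless something else is named, an energy here is an electronic energy at B3LYP-D3(BJ)/def2-SVP in the gas phase, and a barrier is counted from the complex of the two partners. Charges are IAO charges and bond orders are Wiberg bond orders in the IAO basis.

Two pairs of atoms must join: C1 with N4, and O9 with C6. Where do these pairs stand at a point on the climb? At 24% of the stretch of the path in which the bonds change the electronic energy at B3LYP-D3(BJ)/def2-SVP in the gas phase is 17.0 kcal/mol above the complex of the two partners, with C1-N4 at 2.50 Å (bond order 0.09), O9-C6 at 2.24 Å (0.15).

Where does the transition state lie? The transition state lies at 55% of the stretch of the path in which the bonds change. How much of their change have the two forming bonds made there? The two forming bonds have made 44% of their change in bond order at the transition state, on average: by that measure (under 40% early, over 60% late) it is central; where it lies on the way, in per cent of the stretch, is another measure. And what do C1-N4 and O9-C6 look like at that saddle point? At 55% of the stretch of the path in which the bonds change the electronic energy at B3LYP-D3(BJ)/def2-SVP in the gas phase is 26.0 kcal/mol above the complex of the two partners, with C1-N4 at 2.13 Å (bond order 0.38), O9-C6 at 1.93 Å (0.45).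

The point at 55% of that stretch is not the path's end: its energy stands 37.3 kcal/mol above the minimum at the product end of the path. The calculation gives a reaction energy of -11.3 kcal/mol in electronic energy between the minima at the two ends of the path at B3LYP-D3(BJ)/def2-SVP in the gas phase.

How high is the barrier itself? The path carries a 26.0 kcal/mol barrier in electronic energy above the complex of the two partners at B3LYP-D3(BJ)/def2-SVP in the gas phase, and right beside it stands a 27.7 kcal/mol barrier in electronic energy above the complex of the two partners at ωB97M-V/def2-TZVP//B3LYP-D3(BJ)/def2-SVP in the gas phase. The path runs in one stage.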